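Which of the two hydrogens on the move sits closer to its new oxygen at the transition state? Here is the step as drawn, labels and all: `CCC[NH2+:4][C@](OCC(F)(F)F)([C@@H](N)CS(=O)(=O)NNC(=O)/C=C/C(=O)OCC)[O-:3].c1cc[nH:1][c:5](=[O:6])c1>>CCC[NH:4][C@](OCC(F)(F)F)([C@@H](N)CS(=O)(=O)NNC(=O)/C=C/C(=O)OCC)[OH:3].c1cc[n:1][c:5]([OH:6])c1`

The step is a proton relay via 2-pyridone that turns a zwitterionic tetrahedral adduct into the neutral one.

Reading the left side. The substrate has a tetrahedral carbon that carries both N4 and O3. N4 bears a formal plus charge, the propyl group and two hydrogens, one of them H4. O3 bears a formal minus charge. The same carbon also holds the trifluoroethoxy group and a carbon with an amino group and a sulfonyl chain. These groups keep their bonds on the right side. In the pyridone, N1 bears H1, and its neighbour C5 carries O6 as a carbonyl oxygen.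

Reading across to the right side. Two bonds form, O3-H1 and H4-O6. Two break, N4-H4 and N1-H1. The formal charges on N4 and O3 are gone in the product. Each heteroatom of the pyridone deals with a different hydrogen: N1 gives up H1 to O3, and O6 takes H4 from N4. O6-C5 is drawn as a carbonyl on the left and as a bond to a hydroxyl on the right.

Open questions. Do the two oxygens stand equally close to their hydrogens at the saddle point? Does the nitrogen side look the same? What is left of the carbonyl?

For the lengths, the baseline on the nitrogen side is N4-H4 at 1.05 Å at the path's reactant end and N1-H1 at 1.03 Å at the start of the path. On the oxygen side, O3-H1 in the transition structure, 1.32 Å, is longer than H4-O6, 1.06 Å. On the nitrogen side, N1-H1 in the transition structure, 1.18 Å, is shorter than N4-H4, 1.52 Å. Beside those, the computation finds O3-H1 measuring 1.01 Å at the path's end and H4-O6 at 1.00 Å in the path's last minimum.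

Note for later: the Wiberg bond orders were computed with GFN2-xTB. How far has each bond changed, then? The oxygen side has an O3-H1 bond order of 0.32 in the transition state and an H4-O6 bond order of 0.65. The nitrogen side has an N4-H4 bond order of 0.20 and an N1-H1 bond order of 0.55. The carbonyl of the pyridone shows an O6-C5 bond order of 1.24.

Now the energy: how high is the step, and where does it finish?

The energies and coordinates were obtained with OrbMol v2 (a neural network potential).

Counting starts at the starting minimum, with gas-phase electronic energy, save where noted; at the reactant end the molecules lie together as one complex.

The relay has a barrier that comes to 7.0 kcal/mol. It closes with a reaction energy that comes to 2.5 kcal/mol between the two end minima, the products lying together as one complex. The path started from one starting conformer. The potential stands in for ωB97M-V with def2-TZVPD. The energy of the saddle point was lowered by three tenths of a kcal/mol, a correction fitted to DFT on steps of this kind.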